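`c1csc([C:8]#[N+:5][O-:1])c1.F[CH:9]=[CH2:4]`

Student: When people quote "the barrier" of this step, which number do they mean?

Tutor: Look at the ring of five atoms, O1, N5, C8, C4 and C9, in which the bonds change in this step: `c1csc([C:8]#[N+:5][O-:1])c1.F[CH:9]=[CH2:4]>>F[C@H:9]1[O:1][N:5]=[C:8](c2cccs2)[CH2:4]1`. On the left stand two molecules. One carries the chain C8, N5, O1 on a thiophene ring, with a formal plus charge on N5 and a formal minus charge on O1. The other is a small alkene: C9 bears the fluorine and C4 is the methylene end. As drawn, from left to right, this step is a 1,3-dipolar cycloaddition of a nitrile oxide to an alkene. Reading across the arrow, C8-C4 forms and O1-C9 forms, and these two new bonds close the ring. C4-C9 drops to a single bond, and N5-C8 drops from a triple to a double bond.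

Now to your question. One saddle point can carry several numbers, each of them correct, according to where the count starts and how the energy is obtained. Let us ask plainly. How high does the saddle point stand above the starting molecules? From which starting point is the count made? What becomes of the figure when the same structures go to another method? And where does the step end?

Before any energy, one agreement: the setting, unless another is named: electronic energy, ωB97M-V/def2-TZVP//B3LYP-D3(BJ)/def2-SVP, the gas phase, with a barrier measured from the separated molecules. On that footing the calculation finds a 13.9 kcal/mol barrier above the separated molecules, in electronic energy at ωB97M-V/def2-TZVP//B3LYP-D3(BJ)/def2-SVP in the gas phase.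

The two partners also form a complex at the reactant end of the path, and that minimum is a starting point of its own. Counted from there, the saddle point carries a 17.3 kcal/mol barrier above the complex of the two partners, in electronic energy at ωB97M-V/def2-TZVP//B3LYP-D3(BJ)/def2-SVP in the gas phase. How far apart do the two zeros lie? Counted from the complex of the two partners the barrier in electronic energy at B3LYP-D3(BJ)/def2-SVP in the gas phase is 4.9 kcal/mol higher than counted from the separated molecules. The depth of the complex is no sharp number here: in a double-zeta basis close partners borrow each other's basis functions, and that lowers both the complex and the transition state by a few kcal/mol against the separated molecules.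

Now keep the geometries and change the method behind the energy. Side by side, on the geometries optimised at B3LYP-D3(BJ)/def2-SVP, the saddle point's and those of the minima on both sides, the barrier in electronic energy above the separated molecules in the gas phase comes to 9.7 kcal/mol at B3LYP-D3(BJ)/def2-SVP, 12.8 kcal/mol at M06-2X/6-31G(d), 11.5 kcal/mol at PBE0-D3(BJ)/def2-TZVP and 13.9 kcal/mol at ωB97M-V/def2-TZVP. Take the shifts one at a time, starting from the method that produced the geometries. For the first comparison, going from B3LYP-D3(BJ)/def2-SVP to M06-2X/6-31G(d)//B3LYP-D3(BJ)/def2-SVP, in electronic energy in the gas phase, raises the barrier, counted from the separated molecules, by 3.1 kcal/mol. For the second, going from B3LYP-D3(BJ)/def2-SVP to PBE0-D3(BJ)/def2-TZVP//B3LYP-D3(BJ)/def2-SVP, in electronic energy in the gas phase, raises the barrier, counted from the separated molecules, by 1.8 kcal/mol.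

Where does the path lead? It ends at `F[C@@H:9]1[CH2:4][C:8](c2cccs2)=[N:5][O:1]1`, the closed ring, with the thiophene ring on C8 and the fluorine on C9. The step has a -46.1 kcal/mol reaction energy between the minima at the two ends of the path, in electronic energy at B3LYP-D3(BJ)/def2-SVP in the gas phase. It also shows a -55.4 kcal/mol reaction energy between the minima at the two ends of the path, in electronic energy at ωB97M-V/def2-TZVP//B3LYP-D3(BJ)/def2-SVP in the gas phase.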